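Read the drawing first, for what sits on and next to the reacting atoms: `COC(OC)[C@@:4]1(C)[CH2:9][O:5][C:8]1=O>>COC(OC)[C:4](C)=[C:8]=O.[CH2:9]=[O:5]`. As drawn, from left to right, this step is a [2+2] cycloreversion of a beta-lactone to a ketene and a carbonyl compound. C4 carries a methyl group and a dimethoxymethyl group, whose carbon holds two methoxy groups. C9 is a methylene carbon with two hydrogens. C8 is the carbonyl carbon, and O5 is the ring oxygen bonded to it. The molecule on the left has one ring, of four members. Going round it, C4 is bonded to C9, C9 to O5, O5 to C8 and C8 back to C4. C4 is a stereocentre as drawn on the left. On the right stand two separate molecules. One is the ketene, in which C4 has the methyl group, the dimethoxymethyl group and a double bond to C8, and C8 ends in its carbonyl oxygen. With only three partners, C4 is no longer a stereocentre there. The other molecule is formaldehyde, made of C9 and O5. Two bonds break: C4-C9 and O5-C8. No pair of atoms that was apart on the left is newly joined on the right. C4-C8 rises to a double bond, and C9-O5 rises to a double bond. Electronic energies in the gas phase are used throughout; the geometries come from B3LYP-D3(BJ)/def2-SVP and stay the same at both levels; reaction energies are differences between the separate, relaxed molecules of the two sides. This step's reaction energy is 35.7 kcal/mol at B3LYP/def2-SVP and 40.5 kcal/mol at B3LYP-D3(BJ)/def2-SVP; the shift is +4.8 kcal/mol. Over 167 counted steps of this class, the shift has a median of +5.4 kcal/mol, eight of ten from +3.8 kcal/mol to +6.6 kcal/mol; this step, one of those counted, lies inside that span. For a further step of this class, add 5.4 kcal/mol to its reaction energy at B3LYP/def2-SVP to estimate the one at B3LYP-D3(BJ)/def2-SVP, usually to within 1.6 kcal/mol, that span's farthest reach from its median; what the margin covers is the shift's spread among the counted steps, not the error of either level. This step by the rule: 35.7 kcal/mol plus 5.4 kcal/mol comes to 41.1 kcal/mol; at B3LYP-D3(BJ)/def2-SVP the calculation gives 40.5 kcal/mol, 0.6 kcal/mol away, inside the margin.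

How often such an estimate holds was counted on some computed cases of the class; for further cases it may hold less often.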